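Student: In `CC(=O)/[CH:2]=[N+:7](\C)[CH2-:4].CO[CH:9]=[CH2:3]>>CO[C@@H:9]1[C@H:2](C(C)=O)[N:7](C)[CH2:4][CH2:3]1`, which bonds have to change, and how high is the barrier?

Tutor: Two bonds have to be made, C2-C9 and C4-C3. C9-C3 drops to a single bond. Nothing has to break outright: every atom on the left of the arrow stands in the product.

Now look at what each molecule brings. The left-hand molecule is an azomethine ylide, and its working part is a chain of three atoms, C2, N7 and C4. N7 carries the positive formal charge and a methyl group. C4 is a methylene end with the negative formal charge. C2 bears a hydrogen and the acetyl group, and it is drawn double-bonded to N7. The other molecule is methyl vinyl ether: C9 holds the methoxy oxygen, and C3 is the methylene end of the double bond.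

Read the labels across the arrow. C2, with its acetyl group, is joined to C9, with its methoxy group, so the two substituted carbons become neighbours. The two methylene ends, C4 and C3, are joined to each other. Walk round the product from N7 through C2, C9, C3 and C4 and back to N7, and you have counted a five-membered ring, a pyrrolidine. N7 now has three single bonds and no formal charge, and C4 has lost its formal charge as well. C2 and C9 are drawn as stereocentres. The carbonyl of the acetyl group and the methoxy group come through unchanged, and neither holds a labelled atom. C2-C9 and C4-C3 form in the same step, and the transition state computed for that step is endo, with the acetyl carbonyl s-cis to the C2-N7 double bond.

Energies are electronic, at B3LYP-D3(BJ)/def2-SVP; the barrier is counted from the complex of the two partners; each number in a solvent rests on single points at the gas-phase geometries and is set against the gas phase; 0.5 kcal/mol or less counts as about the same.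

For this step the calculation finds a barrier of 9.2 kcal/mol in the gas phase.

Acetonitrile lowers the barrier by 0.1 kcal/mol in the conductor-like model and lowers it by 0.1 kcal/mol in SMD: both count as about the same as in the gas phase.

The acetyl group stays on C2 from the reactant side to the product.

Toluene leaves the barrier unchanged to the tenth of a kcal/mol in the conductor-like model and lowers it by 0.1 kcal/mol in SMD: both count as about the same as in the gas phase.

The methoxy group stays on C9 in the same way.

Between the two solvents in the conductor-like model the barrier differs by 0.1 kcal/mol, which counts as about the same.

By charge is meant the IAO charge.

The labelled atoms are C2, N7 and C4 of the azomethine ylide and C9 and C3 of methyl vinyl ether; C2-C9 and C4-C3 form at them, and C9-C3 drops to a single bond.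

Signs aside, the labelled atoms bear 0.22 e less charge at the transition state than at the reactant end of the path.

In every 100 steps computed alike whose labelled atoms bear over 0.10 e less charge, signs aside, at the transition state, acetonitrile in the conductor-like model lowers the barrier in 31, raises it in 32 and leaves it about the same in 37: this step belongs to the 37 with about the same barrier; in SMD acetonitrile leaves this step's barrier about the same.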